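What do the drawn structures offer? The nitroso partner `CC[N:7]=[O:4]` carries an ethyl group on N7, which is doubly bonded to O4. The amine `C[CH2:6][CH:2](C)[NH2:5]` has C2 bonded to a methyl group, to the amino nitrogen N5 and to the methylene carbon C6 of an ethyl group; H5 sits on N5.

Where do the two channels part? In both, C2-C6 breaks, C6-N7 forms, N5-H5 breaks and N7-O4 drops to a single bond, and the drawn products show an imine between C2 and N5. In channel 2, H5-O4 forms, the products are `[H]/[N:5]=[CH:2]/C` and `CC[N:7]([OH:4])[CH2:6]C`, and the reacting atoms form a ring of six atoms at the transition state. In channel 1, H5-N7 forms, the products are `[H]/[N:5]=[CH:2]\C` and `CC[NH+:7]([O-:4])[CH2:6]C`, with formal charges drawn on N7 and O4, and the ring of reacting atoms has five members.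

What would one expect from the structures alone? The forecaster reasoned that a six-membered ring, with hydrogen and alkyl carbon arriving at opposite ends of the nitroso group, should spread the electron reorganisation evenly and give a neutral product. The forecaster argued that channel 1, with both new bonds to one nitrogen, would give a charge-separated product poorly stabilised without a medium, and that its transition state would inherit that separation. The forecaster expected that channel 2 would have the lower barrier by a clear margin.

On what footing do the energies stand? Throughout, the level is B3LYP-D3/TZVP in the gas phase and the energies are given in electronic energy, unless something else is named; a barrier is counted from the separate reactants, each as the data set optimised it on its own. The energies are the RGD1 data set's own, at B3LYP-D3/TZVP; the set assigned each saddle point to its reaction with a trained classifier and reports no path followed from any of them at a DFT level; bond orders and charges are ours, at B3LYP-D3(BJ)/def2-SVP on the data set's geometries.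

Which barrier lies where? The blind forecast that channel 2 would have the lower barrier holds: the barrier in electronic energy at B3LYP-D3/TZVP in the gas phase (above the separate reactants, each as the data set optimised it on its own) on channel 2, 58.0 kcal/mol, is lower than that on channel 1, 64.0 kcal/mol. As for the size of the gap, the blind forecast of 12.0 kcal/mol for the gap by which channel 2 would lie below the other, both barriers taken in electronic energy at B3LYP-D3/TZVP in the gas phase (above the separate reactants, each as the data set optimised it on its own), came out 6.0 kcal/mol too large.

What is the verdict of the calculation? Between these two, channel 2 has the lower barrier of the two channels told here, and the barrier in electronic energy at B3LYP-D3/TZVP in the gas phase (above the separate reactants, each as the data set optimised it on its own) of channel 2 lies 6.0 kcal/mol below that of channel 1.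

How do the product sides compare? The reaction energy in electronic energy at B3LYP-D3/TZVP in the gas phase (between the molecules of the two sides, each as the data set optimised it on its own) on channel 1, 10.4 kcal/mol, is higher than that on channel 2, -5.1 kcal/mol.

How far has each bond come at the saddle point of channel 2? For what follows, the bond orders are of Wiberg's kind, in the IAO basis and the charges are IAO charges, at B3LYP-D3(BJ)/def2-SVP on the data set's geometries. Among the heavy-atom bonds, C2-C6 stands at 74% of its change in bond order at the transition state of channel 2, and C6-N7 stands at 44% of its change in bond order. For the two bonds to hydrogen, N5-H5 stands at 24% of its change in bond order, and H5-O4 stands at 21% of its change in bond order. Set side by side, at the transition state of channel 2, C2-C6 is further along than C6-N7, and at the transition state of channel 2, H5-O4 is less advanced than C6-N7.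

And in channel 1? There C2-C6 stands at 70% of its change in bond order at the transition state of channel 1, and C6-N7 stands at 37% of its change in bond order. For the hydrogen, N5-H5 stands at 28% of its change in bond order, and H5-N7 stands at 26% of its change in bond order. Of the carbon-carbon bond and the new bond to carbon, C2-C6 is further along than C6-N7 at the transition state of channel 1.

What charge does the ethyl carbon carry in each? The calculation finds C6 with a charge of -0.34 e at the transition state of channel 2 and C6 with a charge of -0.39 e at the transition state of channel 1.

Where does each transition state stand between its two sides? The transition state is central in both channels.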